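Two new bonds have to be made in the reaction `[CH:6]#[N+:2][CH2-:8].c1coc(C[C:9]#[CH:1])n1>>c1coc(C[C:9]2=[CH:1][CH2:8][N:2]=[CH:6]2)n1`: C6-C9 and C8-C1. As drawn, no bond has to break. In `[CH:6]#[N+:2][CH2-:8]`, C6 is the carbon triply bonded to N2, and C8 is the methylene end on the other side of N2. The alkyne `[CH:1]#[C:9]Cc1ncco1` offers C9, which carries the methylene link to the oxazole ring, and its terminal carbon C1. C9-C1, a triple bond in the alkyne, stands as a double bond in the product `[CH:6]1=[N:2][CH2:8][CH:1]=[C:9]1Cc1ncco1`, and N2-C6 likewise drops from a triple to a double bond. The new ring of the product has five members. Read around that ring, the atoms run C9, C1, C8, N2, C6. As drawn, from left to right, this step is a 1,3-dipolar cycloaddition of a nitrile ylide to an alkyne.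

The saddle point and the minima on both sides were optimised at B3LYP-D3(BJ)/def2-SVP in gas phase, and every other level here is a single point on those geometries. How high is the barrier at the level of the geometry? In which direction, and by how much, does each of the other levels shift it? What does the energy of the whole step come to at each level? For the numbers that answer these questions, the level is B3LYP-D3(BJ)/def2-SVP in the gas phase, the energies are given in electronic energy and a barrier is counted from the separated molecules, unless something else is named.

The shifts open on the basis set of the geometry's own level, which two other levels share. With B3LYP-D3(BJ)/def2-SVP as the reference, B3LYP/def2-SVP//B3LYP-D3(BJ)/def2-SVP gives a barrier, counted from the separated molecules, that is 5.9 kcal/mol higher, in electronic energy in the gas phase. For a different functional on that basis set, with B3LYP-D3(BJ)/def2-SVP as the reference, ωB97X-D/def2-SVP//B3LYP-D3(BJ)/def2-SVP gives a barrier, counted from the separated molecules, that is 2.3 kcal/mol higher, in electronic energy in the gas phase. For a change of basis set within that second functional, with B3LYP-D3(BJ)/def2-SVP as the reference, ωB97X-D/6-311+G(d,p)//B3LYP-D3(BJ)/def2-SVP gives a barrier, counted from the separated molecules, that is 2.8 kcal/mol higher, in electronic energy in the gas phase. For the remaining level, with a functional and a basis set of its own, with B3LYP-D3(BJ)/def2-SVP as the reference, M06-2X/def2-TZVP//B3LYP-D3(BJ)/def2-SVP gives a barrier, counted from the separated molecules, that is 2.9 kcal/mol higher, in electronic energy in the gas phase.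

The barriers themselves stand in the same order of levels, with the reference at their head. Computed for the saddle point, the series opens with a barrier of 4.8 kcal/mol in electronic energy above the separated molecules at B3LYP-D3(BJ)/def2-SVP in the gas phase. Next in the order comes a barrier of 10.7 kcal/mol in electronic energy above the separated molecules at B3LYP/def2-SVP//B3LYP-D3(BJ)/def2-SVP in the gas phase. The third entry is a barrier of 7.1 kcal/mol in electronic energy above the separated molecules at ωB97X-D/def2-SVP//B3LYP-D3(BJ)/def2-SVP in the gas phase. The change of basis set brings a barrier of 7.6 kcal/mol in electronic energy above the separated molecules at ωB97X-D/6-311+G(d,p)//B3LYP-D3(BJ)/def2-SVP in the gas phase. The series ends with a barrier of 7.7 kcal/mol in electronic energy above the separated molecules at M06-2X/def2-TZVP//B3LYP-D3(BJ)/def2-SVP in the gas phase.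

Now the two ends of the path, with the saddle point left aside and the levels taken in the same order. For the reference, the calculation yields a -94.0 kcal/mol reaction energy in electronic energy between the separate, relaxed molecules of the two sides at B3LYP-D3(BJ)/def2-SVP in the gas phase. Next in the order stands a -88.4 kcal/mol reaction energy in electronic energy between the separate, relaxed molecules of the two sides at B3LYP/def2-SVP//B3LYP-D3(BJ)/def2-SVP in the gas phase. The third entry is a -101.4 kcal/mol reaction energy in electronic energy between the separate, relaxed molecules of the two sides at ωB97X-D/def2-SVP//B3LYP-D3(BJ)/def2-SVP in the gas phase. The change of basis set brings a -97.9 kcal/mol reaction energy in electronic energy between the separate, relaxed molecules of the two sides at ωB97X-D/6-311+G(d,p)//B3LYP-D3(BJ)/def2-SVP in the gas phase. The series ends with a -92.0 kcal/mol reaction energy in electronic energy between the separate, relaxed molecules of the two sides at M06-2X/def2-TZVP//B3LYP-D3(BJ)/def2-SVP in the gas phase.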